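What is the barrier of the step `C[Se@@:6](=[O:4])[C@:8]1(c2ccccc2)CCC[CH2:7]1>>C[Se:6][OH:4].c1ccc([C:8]2=[CH:7]CCC2)cc1`, and how far does the number differ from one level to the next?

H7-O4 forms, H7-C7 breaks and C8-Se6 breaks, while C7-C8 rises to a double bond and Se6-O4 drops to a single bond. The drawing shows selenium Se6 carrying a methyl group and the oxygen O4, and bound to C8. C8 belongs to a five-membered carbon ring and also bears a phenyl group; C7 is the ring atom next to C8 and holds H7. So H7 ends up on O4, Se6 keeps O4 and its methyl group, and the ring leaves with a C7-C8 double bond and the phenyl group still on C8. As drawn, from left to right, this step is a selenoxide syn elimination.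

The saddle point and the minima on both sides were optimised at B3LYP-D3(BJ)/def2-SVP in the gas phase. Every further level here is a single point on those optimised structures. What barrier does the geometry's own level give? What does each further level give on these structures? By how much does each of those barriers stand apart from the first one?

For the energies that come next, read every energy as electronic energy at B3LYP-D3(BJ)/def2-SVP in the gas phase unless the sentence names something else, and every barrier as measured from the reactant at its lowest located minimum. On the way from the reactant to the saddle point, the step has a barrier above the reactant at its lowest located minimum, in electronic energy at B3LYP-D3(BJ)/def2-SVP in the gas phase that comes to 13.7 kcal/mol. The first single point, in the same basis set as the optimisation, returns a barrier above the reactant at its lowest located minimum, in electronic energy at B3LYP/def2-SVP//B3LYP-D3(BJ)/def2-SVP in the gas phase that comes to 11.6 kcal/mol. A second single point yields a barrier above the reactant at its lowest located minimum, in electronic energy at B3LYP-D3(BJ)/def2-TZVP//B3LYP-D3(BJ)/def2-SVP in the gas phase that comes to 16.4 kcal/mol. The third, with another functional and another basis set, comes out at a barrier above the reactant at its lowest located minimum, in electronic energy at M06-2X/6-31G(d)//B3LYP-D3(BJ)/def2-SVP in the gas phase that comes to 22.2 kcal/mol.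

Now the two sides of the step, `C[Se@@](=O)C1(c2ccccc2)CCCC1` on the left and `C[Se]O` with `C1=C(c2ccccc2)CCC1` on the right. The optimisation level assigns them a reaction energy of 0.1 kcal/mol between the separate, relaxed molecules of the two sides, in electronic energy at B3LYP-D3(BJ)/def2-SVP in the gas phase. The first single point returns a reaction energy of -12.4 kcal/mol between the separate, relaxed molecules of the two sides, in electronic energy at B3LYP/def2-SVP//B3LYP-D3(BJ)/def2-SVP in the gas phase. The second yields a reaction energy of -0.3 kcal/mol between the separate, relaxed molecules of the two sides, in electronic energy at B3LYP-D3(BJ)/def2-TZVP//B3LYP-D3(BJ)/def2-SVP in the gas phase. The third comes out at a reaction energy of -1.2 kcal/mol between the separate, relaxed molecules of the two sides, in electronic energy at M06-2X/6-31G(d)//B3LYP-D3(BJ)/def2-SVP in the gas phase.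

What do the three shifts of the barrier come to, counted against the geometry's own level? For the first single point, from B3LYP-D3(BJ)/def2-SVP to B3LYP/def2-SVP//B3LYP-D3(BJ)/def2-SVP the barrier, counted from the reactant at its lowest located minimum, falls by 2.1 kcal/mol; both barriers are in electronic energy in the gas phase. For the second, from B3LYP-D3(BJ)/def2-SVP to B3LYP-D3(BJ)/def2-TZVP//B3LYP-D3(BJ)/def2-SVP the barrier, counted from the reactant at its lowest located minimum, rises by 2.7 kcal/mol; both barriers are in electronic energy in the gas phase. For the third, from B3LYP-D3(BJ)/def2-SVP to M06-2X/6-31G(d)//B3LYP-D3(BJ)/def2-SVP the barrier, counted from the reactant at its lowest located minimum, rises by 8.5 kcal/mol; both barriers are in electronic energy in the gas phase.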